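`C[O:1][CH:6](N)[NH:4][CH3:2]`

C6 of `[CH3:2][NH:4][CH:6](N)[O:1]C` carries four different neighbours as drawn: a hydrogen, an amino group, the oxygen O1 and the nitrogen N4. O1 bears a methyl group besides C6. N4 bears a hydrogen and the methyl carbon C2. No atom in the molecule has a formal charge.

The step as drawn is `C[O:1][CH:6](N)[NH:4][CH3:2]>>[H]/[N:4]=[CH:6]\N.C[O:1][CH3:2]`. One molecule gives two, `[H]/N=C\N` and `COC`.

The steps of its class are taken from two public data sets and computed anew: those in which the same pattern of bonds between the same elements forms, breaks and changes in order.

Which atoms take part? There are four: O1, C2, N4 and C6. The amino group and the hydrogen on C6, the hydrogen on N4 and the methyl group on O1 keep their places as drawn, and none of their bonds is among those that change.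

Which bonds are lost? C2-N4 breaks, which takes the methyl carbon off the nitrogen. C6-O1 breaks as well, which takes the oxygen off the central carbon of the reactant. Two single bonds go in this way, one at each of the two heavy-atom pairs that held the molecule's ends to its middle.

What takes their place? C2-O1 forms, and this is the one new single bond of the step. C6-N4 rises to a double bond.

How are the four atoms joined at the saddle point? The reacting atoms form a ring of four atoms there, running from C6 to O1, from O1 to C2, from C2 to N4 and from N4 back to C6.

What is new in the products? Formamidine has a carbon-nitrogen double bond, with a hydrogen on N4 and with a hydrogen and the amino group on C6. Dimethyl ether has O1 between two methyl groups, one of them built on C2.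

Electronic energies in the gas phase, barriers from the minimum at the reactant end of the path; both levels on geometries from B3LYP-D3(BJ)/def2-SVP.

This step's barrier is 89.1 kcal/mol at B3LYP/def2-SVP and 89.0 kcal/mol at B3LYP-D3(BJ)/def2-SVP: it moves by -0.1 kcal/mol. Among the 143 steps of its class computed alike the median move is -0.3 kcal/mol; between -1.0 kcal/mol and +0.3 kcal/mol lie eight of ten: this step lies inside that span. A small median move, -0.3 kcal/mol: what counts on a next step of this class computed alike is the allowance, 0.7 kcal/mol around the barrier at B3LYP/def2-SVP with the median added: it held in eight of ten or more of these steps. For this step too the sum came within the allowance: 88.8 kcal/mol, 0.2 kcal/mol from its barrier at B3LYP-D3(BJ)/def2-SVP; without the median added the miss is 0.1 kcal/mol; this step is one of the 143 steps counted.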